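The question is how high the barrier lies and what the transition state looks like for the step `CCO[C:8]1=[CH:5][CH:4]=[CH:2][C@@H:6]1[SiH:1](C)C>>CCO[C@@:8]1([SiH:1](C)C)[CH:5]=[CH:4][CH:2]=[CH:6]1`.

The forecaster could see the two structures, the bonds that change, the level and the medium, and it could see no number of the calculation. The step drawn here, read from left to right, is a [1,5]-sigmatropic shift of a silyl group around a cyclopentadiene ring. In the reactant, the dimethylsilyl group sits on the saturated ring carbon C6, next to C8, which bears the ethoxy group. C8 is double-bonded to C5, and C4 is double-bonded to C2. Si1-C6 breaks and Si1-C8 forms, so C8 ends up carrying both the ethoxy group and the silyl group. C6-C2 and C5-C4 rise to double bonds, while C8-C5 and C4-C2 drop to single bonds.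

The forecaster pictured the silicon bridging C6 and C8 at the transition state, with both contacts stretched beyond a normal single bond. It reasoned that silicon would be large and polarisable enough to tolerate this bridging geometry. The forecaster reasoned that the oxygen lone pair on the ethoxy group would conjugate with the diene in the reactant, and that this conjugation would be lost in the product. It thought that C8 would be the electron-poor end of the vinyl ether, and that the migrating silicon would prefer an electron-rich terminus. The forecaster argued that both effects would push the barrier up and shift the transition state toward the product side. It expected Si1-C8 to be somewhat more formed and Si1-C6 somewhat more broken than in a symmetric shift. The forecaster concluded that the transition state would be late and not central, and it guessed one value for the barrier and one for each of the two silicon-carbon distances.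

Now to the calculation, where the path runs in one stage. For the energies, unless something else is named, an energy here is a free energy (low modes after Grimme, 1 atm) at ωB97M-V/def2-TZVP on geometries from B3LYP-D3(BJ)/def2-SVP in the gas phase, and a barrier is counted from the minimum at the reactant end of the path. The calculation arrives at an 18.8 kcal/mol barrier in free energy (low modes after Grimme, 1 atm) above the minimum at the reactant end of the path at ωB97M-V/def2-TZVP//B3LYP-D3(BJ)/def2-SVP in the gas phase. The blind forecast of 17.0 kcal/mol for the barrier in free energy (low modes after Grimme, 1 atm) above the minimum at the reactant end of the path at ωB97M-V/def2-TZVP//B3LYP-D3(BJ)/def2-SVP in the gas phase lies 1.8 kcal/mol under the calculated value and counts as a hit.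

Next come the two bonds at silicon. The optimised reactant has Si1-C6 measuring 1.92 Å at the reactant end of the path, and the saddle point has Si1-C6 measuring 2.26 Å at the transition state. The forecast of 2.30 Å for Si1-C6 is 0.04 Å longer than the calculated value and counts as a hit. On the other side, the optimised product has Si1-C8 measuring 1.98 Å at the product end of the path, and the saddle point has Si1-C8 measuring 2.16 Å at the transition state. The forecast of 2.25 Å for Si1-C8 is 0.09 Å longer than the calculated value and counts as a hit.

The extent of bond change comes next, and here the charges are IAO charges and the bond orders are of Wiberg's kind, in the IAO basis, at B3LYP-D3(BJ)/def2-SVP. The saddle point carries Si1-C8 with a bond order of 0.41 at the transition state and Si1-C6 with a bond order of 0.34. In the ring, it has C6-C2 with a bond order of 1.38 and C5-C4 with a bond order of 1.44. Beside them stand C8-C5 with a bond order of 1.26 and C4-C2 with a bond order of 1.43. Si1-C8 has made 57% of its change in bond order, and Si1-C6 has made 61% of its change in bond order. Si1-C6 and Si1-C8 are about equally far along at the transition state. The two forming and breaking bonds have made 59% of their change in bond order on average at the transition state, and the saddle point has a synchronicity of 0.96 at the transition state. As to the look of the saddle point, the blind forecast that the transition state would be late does not hold: the transition state is central.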